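`O=[C:10]1[O:8][C@@H:7]2[CH:2]=[CH:6][C@@:4]1(Cl)[C:3](Br)=[CH:9]2>>O=[C:10]=[O:8].Cl[c:4]1[cH:6][cH:2][cH:7][cH:9][c:3]1Br`

`C[Si](C)(C)[C@:4]12[CH:6]=[CH:2][C@H:7]([O:8][C:10]1=O)[CH:9]=[C:3]2Br>>C[Si](C)(C)[c:4]1[cH:6][cH:2][cH:7][cH:9][c:3]1Br.O=[C:10]=[O:8]`

The two reactions shown share their class: either one, taken from left to right as drawn, is a retro-Diels-Alder loss of carbon dioxide from the bicyclic adduct of a 2-pyrone and an alkyne.

One group is swapped between the two structures: the chloro member has a chlorine on C4 where the trimethylsilyl member has a trimethylsilyl group. Either drawing shows one molecule on the left-hand side: a six-membered carbon ring of C4, C6, C2, C7, C9 and C3, with bromine on C3 and double bonds at C6-C2 and C3-C9, bridged across C4 and C7 by a lactone made up of C10, its carbonyl oxygen and O8. The right-hand side has two molecules: carbon dioxide, built from C10, O8 and the carbonyl oxygen, and a benzene ring made of those six carbons. Two bonds are gone: C4-C10 and C7-O8 break. No atoms are joined on the right that were apart on the left. O8-C10 rises to a double bond, and C4 and C7, saturated ring carbons on the left, become benzene ring carbons. On the left-hand side, the changed group sits directly on C4, an atom whose bond breaks. On the right-hand side it is on C4 as a benzene ring carbon, next to the bromine-bearing C3.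

A reaction energy is, for both members, the difference between the separate, relaxed molecules of the two sides, left-hand side subtracted from right-hand side; two reaction energies within 1.0 kcal/mol of each other are too close to call; otherwise the more negative one is named as the lower; the structures of reactants and products were optimised once, at B3LYP-D3(BJ)/def2-SVP, and both levels use them; gas phase and electronic energy are common to the four reaction energies.

For the reaction energy at M06-2X/def2-TZVP the calculation returns -52.3 kcal/mol for the chloro member and -48.2 kcal/mol for the trimethylsilyl member: the chloro member is lower in reaction energy by 4.1 kcal/mol.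

At ωB97M-V/def2-TZVP the reaction energy of the chloro member is -49.5 kcal/mol and that of the trimethylsilyl member -45.7 kcal/mol: the chloro member is lower in reaction energy by 3.8 kcal/mol.

Subtracting the chloro member's reaction energy from the trimethylsilyl member's gives the energy of a formal exchange: the trimethylsilyl member's reaction forwards, the chloro member's backwards.

Between M06-2X/def2-TZVP and ωB97M-V/def2-TZVP the shifts in reaction energy are +2.8 kcal/mol for the chloro member, +2.5 kcal/mol for the trimethylsilyl member; the difference was +4.1 kcal/mol and becomes +3.8 kcal/mol: a change of 0.3 kcal/mol.

For 326 pairs from 245 reactions of the class, the median sizes are 2.7 kcal/mol for the shift of a reaction energy and 0.2 kcal/mol for the change of a difference; in eight pairs out of ten the change stays at 0.3 kcal/mol or less; a lower member can be named at M06-2X/def2-TZVP in 242 pairs: at ωB97M-V/def2-TZVP the same member is lower in 228, the other in none, and the call is too close in 14; this pair is part of that count.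

If the pair is a new one of this class, no correction is applied: the difference at M06-2X/def2-TZVP is taken over at ωB97M-V/def2-TZVP, and eight times out of ten that misses by 0.3 kcal/mol or less; in 228 of the 242 ranked pairs the lower member stays the same; single reaction energies are shifted at least twice as much, 2.7 kcal/mol against 0.2 kcal/mol in the median; the 0.3 kcal/mol reflects how the differences scatter, not how accurate either level is.

For this pair the rule is off by 0.3 kcal/mol, a miss within the 0.3 kcal/mol that covers eight pairs in ten; the chloro member stays the lower member, at M06-2X/def2-TZVP and at ωB97M-V/def2-TZVP.

How often such an estimate holds was counted on some computed cases of the class; for further cases it may hold less often.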